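In `C[C@@:5](O)([C:7]#N)[C:3](N)=[O:8]` the carbon C5 carries four different neighbours: a methyl group, a hydroxyl group, the cyano carbon C7 and the amide carbon C3. C3 in turn carries an amino group and is drawn with a double bond to O8. The reacting atoms are therefore C5, C7, C3 and O8, all within reach of one another across the link between C5 and C3.

What must change to reach `C[C@:5]1(O)[O:8][C@:3]1(N)[C:7]#N`? The cyano group leaves its carbon and lands on the neighbour: C5-C7 breaks and C3-C7 forms. The vacated place on C5 is taken by the carbonyl oxygen, so C5-O8 forms, and C3-O8 drops to a single bond. The product holds C5, O8 and C3 in a three-membered ring, with the hydroxyl and methyl groups still on C5 and the amino group now sharing C3 with the cyano group.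

What does the saddle point look like? The reacting atoms form a ring of four atoms there, made of C5, C7, C3 and O8.

How are the energies counted? For all that comes next, the level is B3LYP-D3(BJ)/def2-SVP in the gas phase and the energies are given in electronic energy, unless something else is named; a barrier is counted from the minimum at the reactant end of the path.

How high is the climb out of the reactant minimum, and what do the other two levels make of it? As for the barrier, keeping the structures of the saddle point and of the minima on both sides as B3LYP-D3(BJ)/def2-SVP gave them, the barrier in electronic energy above the minimum at the reactant end of the path in the gas phase is 78.4 kcal/mol at B3LYP-D3(BJ)/def2-SVP, 78.5 kcal/mol at B3LYP/def2-SVP and 80.0 kcal/mol at M06-2X/def2-TZVP.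

What does the step cost from one end of the path to the other? The calculation gives a reaction energy in electronic energy between the minima at the two ends of the path at B3LYP-D3(BJ)/def2-SVP in the gas phase that comes to 34.5 kcal/mol. With the second level it gives a reaction energy in electronic energy between the minima at the two ends of the path at B3LYP/def2-SVP//B3LYP-D3(BJ)/def2-SVP in the gas phase that comes to 33.6 kcal/mol. With the third it gives a reaction energy in electronic energy between the minima at the two ends of the path at M06-2X/def2-TZVP//B3LYP-D3(BJ)/def2-SVP in the gas phase that comes to 30.2 kcal/mol.

How does the barrier move against the level of the geometry? For the second level, in electronic energy in the gas phase, the change from B3LYP-D3(BJ)/def2-SVP to B3LYP/def2-SVP//B3LYP-D3(BJ)/def2-SVP moves the barrier, counted from the minimum at the reactant end of the path, by 0.1 kcal/mol, which counts as about the same. For the third level, in electronic energy in the gas phase, the change from B3LYP-D3(BJ)/def2-SVP to M06-2X/def2-TZVP//B3LYP-D3(BJ)/def2-SVP raises the barrier, counted from the minimum at the reactant end of the path, by 1.6 kcal/mol.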